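`CC[C:9](C)=[N+:7]=[N-:8].C[C:2]#[CH:4]`

Two bonds have to be made: C9-C4 forms and N8-C2 forms. No bond of the drawn structures is broken outright. The partners are the diazo compound `CCC(C)=[N+]=[N-]` and the alkyne `C#CC`, and with labels the change reads `CC[C:9](C)=[N+:7]=[N-:8].C[C:2]#[CH:4]>>CC[C@@:9]1(C)[N:7]=[N:8][C:2](C)=[CH:4]1`. In `CC[C:9](C)=[N+:7]=[N-:8]` the carbon C9 carries an ethyl group and a methyl group and is joined to N7, which bears the formal positive charge; the terminal N8 bears the formal negative charge. In `C[C:2]#[CH:4]` the carbon C2 carries a methyl group, and C4 carries the hydrogen of the alkyne. The product `CC[C@:9]1(C)[CH:4]=[C:2](C)[N:8]=[N:7]1` is a ring of five atoms in which C9 has four single bonds and has become a stereocentre.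

The remaining bonds of the ring adjust as the structures are drawn. C9-N7 drops to a single bond. C4-C2 goes from triple to double. N7 and N8 remain doubly bonded in the drawing, and both formal charges are gone. The reacting atoms C9, N7, N8, C2 and C4 form a ring of five at the transition state.

Three questions are open. Does an intermediate interrupt the path, or does the ring close in a single pass? Where along the bond changes does the energy reach its top, and how high is that top? How far has each of the two new bonds come at given points of the path?

On the course of the path, the path runs in one stage. Two conventions are needed to follow it: the bond orders are of Wiberg's kind, in the IAO basis, and what follows is electronic energy at B3LYP-D3(BJ)/def2-SVP in the gas phase wherever nothing else is named, with each barrier counted from the complex of the two partners.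

The place to look on the reactant side is the pair of gaps between the ends of the diazo unit and the two alkyne carbons. There, 24% into the stretch of the path in which the bonds change, the electronic energy at B3LYP-D3(BJ)/def2-SVP in the gas phase stands at 14.8 kcal/mol above the complex of the two partners; C9-C4 is 2.30 Å long (bond order 0.22), N8-C2 is 2.44 Å long (0.17).

Where is the top? According to the calculation, the transition state lies at 30% of the stretch of the path in which the bonds change, and judged by how far the bond changes have come, the transition state is early. The climb comes out as a barrier of 15.2 kcal/mol in electronic energy above the complex of the two partners at B3LYP-D3(BJ)/def2-SVP in the gas phase. A single-point energy on the same geometry yields a barrier of 16.6 kcal/mol in electronic energy above the complex of the two partners at ωB97M-V/def2-TZVP//B3LYP-D3(BJ)/def2-SVP in the gas phase.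

How do the two new bonds progress beyond the top? For the carbon-carbon contact, C9-C4 reaches half of its change at 43% of the stretch of the path in which the bonds change. For the nitrogen-carbon contact, N8-C2 reaches half of its change at 55% of that stretch.

What remains to inspect is the product end, where both contacts can be read against the single bonds drawn in the ring. Here, 96% into the stretch of the path in which the bonds change, the electronic energy at B3LYP-D3(BJ)/def2-SVP in the gas phase stands at 40.9 kcal/mol below the complex of the two partners; C9-C4 is 1.57 Å long (bond order 0.97), N8-C2 is 1.60 Å long (0.94).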